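The bonds to be made in `COc1ccc(/[CH:1]=[N+:7](/C)[O-:5])cc1.C[C:8]#[C:6]Br>>COc1ccc([C@@H:1]2[N:7](C)[O:5][C:6](Br)=[C:8]2C)cc1` are C1-C8 and O5-C6. None of the drawn bonds breaks outright, though C1-N7 drops to a single bond, and C8-C6, a triple bond on the left, stands as a double bond on the right. As drawn, from left to right, this step is a 1,3-dipolar cycloaddition of a nitrone to an alkyne. In the product, C1 carries the aryl ring with its methoxy group, C8 carries a methyl group and C6 carries the bromine, and C1, N7, O5, C6 and C8 make up a five-membered ring.

The saddle point, where the reacting atoms form a ring of five atoms, was optimised at B3LYP-D3(BJ)/def2-SVP in gas phase, and so were the minima on both sides. Every other level taken up here is a single point on those geometries. How high is the barrier at the level of the geometries? What energy separates the two sides of the step? And how far do these numbers differ at the other levels, on the same structures?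

Unless something else is named, barriers are counted from the separated molecules and given in electronic energy, in the gas phase, at B3LYP-D3(BJ)/def2-SVP. Passing the saddle point costs a 12.1 kcal/mol barrier at B3LYP-D3(BJ)/def2-SVP in the gas phase, in electronic energy, above the separated molecules. For the whole step, the calculation has a -45.7 kcal/mol reaction energy at B3LYP-D3(BJ)/def2-SVP in the gas phase, in electronic energy, between the separate, relaxed molecules of the two sides.

Next comes B3LYP/6-31G(d), a single point on the same structures. Here the saddle point lies at a 20.6 kcal/mol barrier at B3LYP/6-31G(d)//B3LYP-D3(BJ)/def2-SVP in the gas phase, in electronic energy, above the separated molecules. The whole step comes out with a -39.6 kcal/mol reaction energy at B3LYP/6-31G(d)//B3LYP-D3(BJ)/def2-SVP in the gas phase, in electronic energy, between the separate, relaxed molecules of the two sides. From B3LYP-D3(BJ)/def2-SVP to B3LYP/6-31G(d)//B3LYP-D3(BJ)/def2-SVP the barrier, counted from the separated molecules, rises by 8.5 kcal/mol; both barriers are in electronic energy in the gas phase.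

Then comes ωB97M-V/def2-TZVP, again a single point on the same structures. The saddle point now stands at a 16.3 kcal/mol barrier at ωB97M-V/def2-TZVP//B3LYP-D3(BJ)/def2-SVP in the gas phase, in electronic energy, above the separated molecules. For the step from end to end, this calculation yields a -49.3 kcal/mol reaction energy at ωB97M-V/def2-TZVP//B3LYP-D3(BJ)/def2-SVP in the gas phase, in electronic energy, between the separate, relaxed molecules of the two sides. From B3LYP-D3(BJ)/def2-SVP to ωB97M-V/def2-TZVP//B3LYP-D3(BJ)/def2-SVP the barrier, counted from the separated molecules, rises by 4.2 kcal/mol; both barriers are in electronic energy in the gas phase.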